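In `C[c:6]1nc[cH:8][n:1][n:4]1.c1cncc([C:9]#[CH:3])c1>>C[c:6]1nc[cH:8][c:9](-c2cccnc2)[cH:3]1.[N:1]#[N:4]`, the bonds to be made are C6-C3 and C8-C9, and the bonds to be broken are C6-N4 and N1-C8. As drawn, from left to right, this step is a Diels-Alder reaction of a triazine or pyridazine with an alkyne in which dinitrogen leaves in the same kinetic step. From the saddle point the path followed at this level leads down to the aromatic ring and dinitrogen and passes the bicyclic adduct's geometry without stopping at a minimum.

What is the ring that gives up nitrogen? It is the triazine `C[c:6]1nc[cH:8][n:1][n:4]1`, a six-membered ring of three nitrogen atoms and three carbon atoms. N1 and N4 are neighbours in the ring, with N4 bonded to C6 and N1 bonded to C8. The third nitrogen atom carries no label and stands between C6 and an unlabelled ring carbon, which is bonded to C8.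

What sits at the two ring carbons that react? C6 carries a methyl group and C8 carries a hydrogen atom.

What does the alkyne bring? The partner `c1cncc([C:9]#[CH:3])c1` is a pyridine with an ethynyl group on a ring carbon meta to the ring nitrogen. C9 is the alkyne carbon bonded to the pyridine ring, and C3 is the terminal alkyne carbon, which carries a hydrogen atom.

What stands on the right-hand side? The larger product, `C[c:6]1nc[cH:8][c:9](-c2cccnc2)[cH:3]1`, holds a new pyridine ring whose atoms run from C6 to the unlabelled nitrogen, the unlabelled carbon, C8, C9 and C3, and back to C6. C3-C9 is a ring bond here, in place of the triple bond of the alkyne. C9 stands opposite the ring nitrogen and carries the second pyridine ring, and C6 stands next to that nitrogen with its methyl group.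

And the other product? It is dinitrogen, `[N:1]#[N:4]`, with N1 and N4 joined by a triple bond.

The geometries come from B3LYP-D3(BJ)/def2-SVP and stay the same at both levels; electronic energies in the gas phase are used throughout; reaction energies are differences between the separate, relaxed molecules of the two sides. This step's reaction energy is -96.7 kcal/mol at B3LYP-D3(BJ)/def2-SVP and -99.4 kcal/mol at ωB97M-V/def2-TZVP, a shift of -2.7 kcal/mol. For this class (296 counted steps), the shift has its median at -1.8 kcal/mol; -2.9 kcal/mol to -1.0 kcal/mol holds eight of ten; this step, one of those counted, lies inside that span. On a further step of the class, take 1.8 kcal/mol off its reaction energy at B3LYP-D3(BJ)/def2-SVP to estimate the one at ωB97M-V/def2-TZVP, give or take 1.1 kcal/mol (how far that span reaches from its median); the margin is on the shift between the two levels alone, not on how accurate either level is; the margin, 1.1 kcal/mol, is more than half of the median's 1.8 kcal/mol: the rule tells which way the reaction energy shifts rather than by how much. Worked on this step, -96.7 kcal/mol less 1.8 kcal/mol makes -98.5 kcal/mol, where ωB97M-V/def2-TZVP gives -99.4 kcal/mol; the difference, 0.9 kcal/mol, is inside the margin; taken over unchanged, the value at B3LYP-D3(BJ)/def2-SVP would lie 2.7 kcal/mol from the one at ωB97M-V/def2-TZVP.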